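Which bonds have to be made and broken, by atom label, in `C[Si](C)(C)C[N+:4]([CH-:9][C:3](C)=[CH2:6])=[CH2:7]>>C[Si](C)(C)C[N:4]1[CH:9]=[C:3](C)[CH2:6][CH2:7]1`?

The step drawn here, read from left to right, is a 1,5-electrocyclisation of a C-vinyl azomethine ylide.

C7-C6 forms, and it is the one new bond of the drawing; no bond is lost outright. N4-C7 drops to a single bond, C3-C6 drops to a single bond, and C9-C3 rises to a double bond. The reactant is an open chain with two formal charges on neighbouring atoms: plus on N4, minus on C9. N4 carries the trimethylsilylmethyl group and is double-bonded to C7, a methylene end. C9 bears one hydrogen and links N4 to C3. C3 carries a methyl group and is double-bonded to C6, another methylene end. The product is neutral and holds a five-membered ring made up of N4, C9, C3, C6 and C7. In that ring N4 is an amine nitrogen with three carbon neighbours, C6 and C7 are both methylene groups, and C9 and C3 are the two alkene carbons.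

Barriers are told in electronic energy, at B3LYP-D3(BJ)/def2-SVP; every barrier is taken from the reactant at its lowest located minimum; a solvent model enters by single points alone, on the geometries optimised in the gas phase. For this step the calculation gives a barrier of 11.7 kcal/mol in a conductor-like polarizable continuum model of acetonitrile and of 11.2 kcal/mol in the SMD (solvation model based on density) continuum model of acetonitrile, a shift of -0.5 kcal/mol with the change of model. Among the steps counted for the class, 169 in all, the barrier shifts by a median of -0.5 kcal/mol, in eight of ten steps by -0.6 kcal/mol to -0.3 kcal/mol; this step belongs to those counted and lies within that span. With a further step of the class in view, the estimate of the barrier in the SMD model of acetonitrile is the value in the conductor-like model of acetonitrile less 0.5 kcal/mol; the margin on that is 0.2 kcal/mol, the farthest that the span runs from its median; the margin tells how well the one model's barrier can stand in for the other's, nothing on either model's accuracy. Put to this step, the rule gives 11.7 kcal/mol less 0.5 kcal/mol, or 11.2 kcal/mol: to the tenth the barrier computed in the SMD model of acetonitrile; with nothing taken off the gap would be 0.5 kcal/mol.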